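The bonds to be made and broken can be read from `COC[CH2:6][C:4]Cl>>COC/[CH:6]=[CH:4]\Cl`: H6-C4 forms and H6-C6 breaks. As drawn, from left to right, this step is a 1,2-shift of hydrogen in a singlet carbene. The reactant `COC[CH2:6][C:4]Cl` is an open chain of six heavy atoms: a methyl carbon, the ether oxygen, a methylene carbon, C6, C4 and chlorine. The product `COC/C=C\Cl` has the same six heavy atoms in the same sequence, and the two structures are isomers. One molecule enters the step and one leaves it, with no partner on either side.

At the carbene end of the reactant, C4 has two neighbours as drawn, chlorine and C6, and bears no hydrogen. C6 has four neighbours: C4, H6, a second hydrogen and the methylene carbon of the chain. That methylene carbon bears the methoxy group. Its oxygen is separated from C6 by one carbon atom and from C4 by two. The reacting atoms thus carry one heteroatom directly, the chlorine on C4, and the oxygen stands one carbon away from C6.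

H6 moves between two atoms that are already bonded to each other, from C6 to C4. Three bonds change. H6-C4 is the new bond, H6-C6 is lost, and C6-C4 rises to a double bond. The carbon-chlorine bond and the two carbon-oxygen bonds stand in both structures as drawn.

In the product, C4 has three neighbours: chlorine, the former H6 and C6. C6 also has three: C4, its second hydrogen and the methylene carbon of the methoxymethyl group. Each end of the new double bond therefore bears one hydrogen and one other substituent. The product as drawn places the chlorine and the methoxymethyl group on the same side of that double bond.

Energies are electronic, at B3LYP-D3(BJ)/def2-SVP in the gas phase, counted from the minimum at the reactant end of the path; how far a bond has come means the share made of its change in Wiberg bond order between the path's two ends. The step has a barrier of 9.4 kcal/mol and a reaction energy of -60.5 kcal/mol. The saddle point in numbers: H6-C4 1.35 Å (bond order 0.42) and H6-C6 1.29 Å (bond order 0.49). The 74 steps of its class, computed alike, have a median of 48% for how far the two forming and breaking bonds have come at the saddle point, and eight of ten lie between 38% and 52%; here it is 44% on the mean: this step lies inside that span. These steps split at their median reaction energy, -53.6 kcal/mol: the more downhill half has its saddle points at a median of 44%, the other half at 51%: in this class the bonds have come less far at the saddle points of the more downhill steps; this step is of the more downhill half. Its class beside two others computed alike, in the order of their median reaction energies; each gives that median and the median of how far the bonds have come at the saddle points: this step's class, 74 steps: -53.6 kcal/mol, 48%; a 1,3-dipolar cycloaddition of a nitrone to an alkene, 397 steps: -20.2 kcal/mol, 39%; a loss of carbon monoxide from a pyrrole-2,3-dione to an imidoylketene, 128 steps: +37.8 kcal/mol, 74%. In this step's class the bonds have come within 10 points of the class's median in eight of ten or more of the steps: so much to allow for on a next step of the class; less far the more downhill that next step is. At the more reliable ωB97M-V/def2-TZVP the median reaction energy for the loss of carbon monoxide from a pyrrole-2,3-dione to an imidoylketene would be about +29 kcal/mol in place of +37.8 kcal/mol.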